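`CC(C)(C)[C:2]1=[CH:10][C@@H:11]2[O:1][C:3](=O)[C@@:5]1(Cl)[CH:7]=[CH:6]2>>O=[C:3]=[O:1].CC(C)(C)[c:2]1[c:5](Cl)[cH:7][cH:6][cH:11][cH:10]1`

`O=[N+]([O-])c1ccc([C:2]2=[CH:10][C@H:11]3[O:1][C:3](=O)[C@:5]2(Cl)[CH:7]=[CH:6]3)cc1>>O=[C:3]=[O:1].O=[N+]([O-])c1ccc(-[c:2]2[c:5](Cl)[cH:7][cH:6][cH:11][cH:10]2)cc1`

One class holds both reactions shown: taken from left to right as drawn, either one is a retro-Diels-Alder loss of carbon dioxide from the bicyclic adduct of a 2-pyrone and an alkyne.

Handedness aside, one thing differs between the two structures: the group on C2, a tert-butyl group in the tert-butyl member and a 4-nitrophenyl group in the 4-nitrophenyl member. The bicyclic cores are drawn as mirror images, but the hand is arbitrary: either enantiomer of a given adduct has the same reaction energy. Left-hand side, for both: one bicyclic molecule. Its six-membered carbon ring runs C2, C10, C11, C6, C7, C5, with double bonds at C2-C10 and C7-C6 and chlorine on C5. A two-atom bridge spans C5 and C11: the carbonyl carbon C3 is bonded to C5, and the ring oxygen O1 is bonded to C11. Right-hand side, for both: two separate molecules, carbon dioxide, which holds C3 and O1, and a benzene ring made of the six ring carbons.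

Bonds gone: C5-C3 breaks and C11-O1 breaks, and the bridge is lost. Bonds new on the right: O1-C3 rises to a double bond. C5-C2, C5-C7, C6-C11 and C11-C10, drawn single on the left, gain double-bond character in the benzene ring, where C2-C10 and C7-C6 are ring bonds of that same ring.

Where the changed group sits: on C2 on both sides, an atom whose two ring bonds change, and next to C5, which loses C5-C3. The 4-nitrophenyl group is attached to C2 through one of its own ring carbons, and its nitro group lies at the far end of that ring. On the right, the group and the chlorine stand on neighbouring ring carbons.

What is compared throughout is the electronic reaction energy in the gas phase; the same structures, those optimised at B3LYP-D3(BJ)/def2-SVP, are used at both levels; one definition serves both members: right-hand side less left-hand side, taken between the separate, relaxed molecules of the two sides; which member has the lower, that is the more negative, reaction energy is said only for differences above 1.0 kcal/mol.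

Taken at B3LYP/def2-SVP, the reaction energy is -55.5 kcal/mol in the tert-butyl member's case and -58.3 kcal/mol in the 4-nitrophenyl member's: a difference of 2.8 kcal/mol, and the 4-nitrophenyl member lies lower.

For the reaction energy at B3LYP-D3(BJ)/def2-SVP the calculation returns -49.1 kcal/mol for the tert-butyl member and -52.0 kcal/mol for the 4-nitrophenyl member: the 4-nitrophenyl member is lower in reaction energy by 2.9 kcal/mol.

The difference, the 4-nitrophenyl member's reaction energy less the tert-butyl member's, is what a formal exchange would cost or give: the 4-nitrophenyl member's reaction forwards together with the tert-butyl member's backwards.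

The step from B3LYP/def2-SVP to B3LYP-D3(BJ)/def2-SVP changes the reaction energy of the tert-butyl member by +6.4 kcal/mol and that of the 4-nitrophenyl member by +6.3 kcal/mol; with its sign, the difference is -2.8 kcal/mol before and -2.9 kcal/mol after the change, 0.1 kcal/mol apart.

The count for this class covers 329 pairs built from 247 reactions: a reaction energy shifts by 5.8 kcal/mol in the median, a difference by 0.2 kcal/mol (sizes only); eight in ten differences change by 0.4 kcal/mol at most; a lower member is named at B3LYP/def2-SVP in 251 pairs; at B3LYP-D3(BJ)/def2-SVP that member stays lower in 239, gives way in none, and the call is too close in 12; this pair is one of the pairs counted for the class.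

On a further pair from this class, the difference at B3LYP-D3(BJ)/def2-SVP can be put equal to the one at B3LYP/def2-SVP, a rule that is off by 0.4 kcal/mol or less eight times out of ten; of the 251 ranked pairs the ranking survives in 239; one reaction energy alone shifts by 5.8 kcal/mol in the median, at least double the 0.2 kcal/mol of a difference; whether either level is right in itself, these counts do not say.

For this pair the rule is off by 0.1 kcal/mol, a miss within the 0.4 kcal/mol that covers eight pairs in ten; the ranking is the same both times: the 4-nitrophenyl member lies lower at B3LYP/def2-SVP and at B3LYP-D3(BJ)/def2-SVP.

How often such an estimate holds was counted on some computed cases of the class; for further cases it may hold less often.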